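`O[C:6](O)=[O:7].C/[CH:3]=[CH:9]\[OH:8]`

Question: when C3 of one molecule bonds to C6 of the other and H8 passes from O8 to O7, what does the transition state look like and what does the step cost?

The forecaster thought that C3 would attack C6 and that H8 would be handed over from O8 to O7 in the same concerted event. It reasoned that the hydroxyl group on C9 would make C3 the nucleophilic end of its double bond.

The drawn structures give the framework. C3 carries a methyl group and is doubly bonded to C9, C9 bears O8, and O8 bears H8. C6 bears two hydroxyl groups and is doubly bonded to O7. The reacting atoms C3, C9, O8, H8, O7 and C6 form a ring of six atoms at the transition state. C6-C3 and O7-H8 form, O8-H8 breaks, C3-C9 drops to a single bond, C9-O8 rises to a double bond and C6-O7 drops to a single bond.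

The forecaster reasoned that the two hydroxyl groups on C6 would donate into the carbonyl group and make C6 a poor electrophile. It also expected the product, with three oxygens on C6 beside an aldehyde group, to be an unfavourable arrangement. The step should then be close to thermoneutral or uphill, and both features should raise the barrier. The forecaster concluded that the transition state would lie late on the path. It expected H8 to stand closer to O7 than to O8 at that point.

Now the calculation. Partner A is `C/[CH:3]=[CH:9]\[OH:8]`, which bears H8, C3, O8 and C9, and partner B is `[O:7]=[C:6](O)O`, which bears C6 and O7. The path runs in one stage, and its saddle point has a single imaginary frequency of 1120i cm-1. Of the stretching of the three forming and breaking bonds in the imaginary mode, O8-H8 makes up 52%, and of the stretching of the three forming and breaking bonds in the imaginary mode, O7-H8 makes up 45%. For the carbon-carbon link, of the stretching of the three forming and breaking bonds in the imaginary mode, C6-C3 makes up 3%.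

The proton comes first among the geometric questions. On the oxygen that receives H8, the optimised structure has an O7-H8 distance of 1.16 Å at the transition state, and the path ends with an O7-H8 distance of 0.98 Å at the product end of the path. Read at the saddle point once more, the same link is the one to judge. The blind forecast of 1.15 Å for O7-H8 at the transition state was 0.01 Å too short, which counts as a hit.

The oxygen that gives up H8 starts from an O8-H8 distance of 0.98 Å at the reactant end of the path and reaches an O8-H8 distance of 1.26 Å at the transition state. The forecast of 1.25 Å for O8-H8 was 0.01 Å too short, which counts as a hit. The carbon-carbon link stands at a C6-C3 distance of 2.16 Å and ends at a C6-C3 distance of 1.55 Å at the product end of the path.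

Next comes the question of position along the path. The bond orders are of Wiberg's kind, in the IAO basis and the charges are IAO charges, at B3LYP-D3(BJ)/def2-SVP. The three bonds that form or break carry a C6-C3 bond order of 0.36 at the transition state, an O7-H8 bond order of 0.48 and an O8-H8 bond order of 0.37. The other three bonds of the ring carry a C3-C9 bond order of 1.38, a C9-O8 bond order of 1.42 and a C6-O7 bond order of 1.29. O7-H8 stands at 58% of its change in bond order, and O8-H8 stands at 58% of its change in bond order. C6-C3 stands at 39% of its change in bond order. The three forming and breaking bonds have made 52% of their change in bond order on average. The blind forecast that the transition state would be late does not hold: the transition state is central.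

The energy of the step remains. The level is ωB97M-V/def2-TZVP//B3LYP-D3(BJ)/def2-SVP in the gas phase and the energies are given in electronic energy, unless something else is named; a barrier is counted from the complex of the two partners. The frontier orbitals of the two molecules offer a gap of 6.8 eV from the HOMO of partner A to the LUMO of partner B at B3LYP-D3(BJ)/def2-SVP and a gap of 9.2 eV from the HOMO of partner B to the LUMO of partner A at B3LYP-D3(BJ)/def2-SVP. Between the two molecules, partner A has given up 0.06 e of charge at the transition state, and partner B has taken up 0.06 e of charge at the transition state. Partner A needs 48.2 kcal/mol of electronic energy to distort partner A into its transition-state shape at B3LYP-D3(BJ)/def2-SVP in the gas phase. Partner B needs 24.6 kcal/mol of electronic energy to distort partner B into its transition-state shape at B3LYP-D3(BJ)/def2-SVP in the gas phase. Set against these costs stands an electronic interaction energy of -50.1 kcal/mol between the two distorted partners at the transition state at B3LYP-D3(BJ)/def2-SVP in the gas phase. The step as a whole comes out with a reaction energy in electronic energy between the minima at the two ends of the path at ωB97M-V/def2-TZVP//B3LYP-D3(BJ)/def2-SVP in the gas phase that comes to -2.8 kcal/mol. One figure for the climb is a 22.6 kcal/mol barrier in electronic energy above the separated molecules at B3LYP-D3(BJ)/def2-SVP in the gas phase. The climb that the question asks for is a 33.3 kcal/mol barrier in electronic energy above the complex of the two partners at ωB97M-V/def2-TZVP//B3LYP-D3(BJ)/def2-SVP in the gas phase. The blind forecast of 30.0 kcal/mol for the barrier in electronic energy above the complex of the two partners at ωB97M-V/def2-TZVP//B3LYP-D3(BJ)/def2-SVP in the gas phase was 3.3 kcal/mol too low.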